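The question: how high is the barrier of the step `CCOc1cccc([C:1]#[N+:3][S-:4])c1.Cl[C:2]#[CH:7]>>CCOc1cccc(-[c:1]2[n:3][s:4][cH:7][c:2]2Cl)c1`, and on what does the quoted number depend? C1 carries an ethoxyphenyl ring and is bonded to N3, which is bonded to S4. N3 bears a formal positive charge and S4 a formal negative one. In the other molecule, C2 carries chlorine, C7 carries hydrogen, and a triple bond joins the two. Two bonds form, C1-C2 and S4-C7. The drawn product has a five-membered ring with sulfur next to nitrogen, and its chlorine stands on the ring carbon beside the aryl-bearing carbon. The step drawn here, read from left to right, is a 1,3-dipolar cycloaddition of a nitrile sulfide to an alkyne.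

From these structures one would expect the step to go easily. The forecaster reasoned that a nitrile sulfide was a high-energy dipole with a small frontier gap. The forecaster expected the chlorine on C2 to polarise the alkyne and keep the barrier low. The forecaster also expected a strongly downhill step, since an unstable dipole and two pi systems would give way to two sigma bonds and a fully aromatic ring.

For what follows, the level is ωB97M-V/def2-TZVP//B3LYP-D3(BJ)/def2-SVP in the gas phase and the energies are given in electronic energy, unless something else is named; a barrier is counted from the separated molecules. The calculation finds a barrier in electronic energy above the separated molecules at ωB97M-V/def2-TZVP//B3LYP-D3(BJ)/def2-SVP in the gas phase that comes to 12.8 kcal/mol. The blind forecast of 10.0 kcal/mol for the barrier in electronic energy above the separated molecules at ωB97M-V/def2-TZVP//B3LYP-D3(BJ)/def2-SVP in the gas phase came out 2.8 kcal/mol too low.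

The first correction brings in zero-point energy and yields a barrier in electronic energy with zero-point energy above the separated molecules at ωB97M-V/def2-TZVP//B3LYP-D3(BJ)/def2-SVP in the gas phase that comes to 13.3 kcal/mol. Enthalpy then gives a barrier in enthalpy above the separated molecules at ωB97M-V/def2-TZVP//B3LYP-D3(BJ)/def2-SVP in the gas phase that comes to 12.9 kcal/mol.

The next kind of barrier is the one that enters the rate constant, and it belongs to a given temperature and standard state. The harmonic treatment gives a barrier in free energy (harmonic, 1 atm) above the separated molecules at ωB97M-V/def2-TZVP//B3LYP-D3(BJ)/def2-SVP in the gas phase that comes to 24.4 kcal/mol. The treatment of the low modes gives a barrier in free energy (low modes after Grimme, 1 atm) above the separated molecules at ωB97M-V/def2-TZVP//B3LYP-D3(BJ)/def2-SVP in the gas phase that comes to 25.2 kcal/mol. The standard state comes next, with a barrier in free energy (harmonic, 1 M) above the separated molecules at ωB97M-V/def2-TZVP//B3LYP-D3(BJ)/def2-SVP in the gas phase that comes to 22.5 kcal/mol and a barrier in free energy (low modes after Grimme, 1 M) above the separated molecules at ωB97M-V/def2-TZVP//B3LYP-D3(BJ)/def2-SVP in the gas phase that comes to 23.3 kcal/mol.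

Now the level of theory: the barrier in electronic energy above the separated molecules in the gas phase, always with the saddle point and the minima on both sides as optimised at B3LYP-D3(BJ)/def2-SVP, comes to 8.3 kcal/mol at B3LYP-D3(BJ)/def2-SVP, 18.0 kcal/mol at B3LYP/6-31G(d), 15.1 kcal/mol at M06-2X/def2-TZVP, 15.5 kcal/mol at ωB97X-D/def2-TZVP and 12.8 kcal/mol at ωB97M-V/def2-TZVP. Three shifts can be read against the geometry's own level. Set against B3LYP-D3(BJ)/def2-SVP, B3LYP/6-31G(d)//B3LYP-D3(BJ)/def2-SVP raises the barrier, counted from the separated molecules, by 9.7 kcal/mol, both in electronic energy in the gas phase. Likewise, set against B3LYP-D3(BJ)/def2-SVP, M06-2X/def2-TZVP//B3LYP-D3(BJ)/def2-SVP raises the barrier, counted from the separated molecules, by 6.8 kcal/mol, both in electronic energy in the gas phase. In the same way, set against B3LYP-D3(BJ)/def2-SVP, ωB97X-D/def2-TZVP//B3LYP-D3(BJ)/def2-SVP raises the barrier, counted from the separated molecules, by 7.2 kcal/mol, both in electronic energy in the gas phase.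

The continuum solvent models come last. Going from the gas phase to a conductor-like polarizable continuum model of acetonitrile at B3LYP-D3(BJ)/def2-SVP, in electronic energy, raises the barrier, counted from the separated molecules, by 2.4 kcal/mol, and going from the gas phase to the SMD (solvation model based on density) continuum model of acetonitrile at B3LYP-D3(BJ)/def2-SVP, in electronic energy, raises the barrier, counted from the separated molecules, by 2.4 kcal/mol. For the other solvent, going from the gas phase to a conductor-like polarizable continuum model of toluene at B3LYP-D3(BJ)/def2-SVP, in electronic energy, raises the barrier, counted from the separated molecules, by 1.2 kcal/mol, and going from the gas phase to the SMD (solvation model based on density) continuum model of toluene at B3LYP-D3(BJ)/def2-SVP, in electronic energy, raises the barrier, counted from the separated molecules, by 2.0 kcal/mol.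

The path leads to the product. The step has a reaction energy of -83.9 kcal/mol in electronic energy between the minima at the two ends of the path at ωB97M-V/def2-TZVP//B3LYP-D3(BJ)/def2-SVP in the gas phase. The geometry's own level gives a reaction energy of -75.7 kcal/mol in electronic energy between the minima at the two ends of the path at B3LYP-D3(BJ)/def2-SVP in the gas phase. The step also has a reaction energy of -90.1 kcal/mol in electronic energy between the separate, relaxed molecules of the two sides at ωB97M-V/def2-TZVP//B3LYP-D3(BJ)/def2-SVP in the gas phase. As for the overall balance, the blind forecast of -75.0 kcal/mol for the reaction energy in electronic energy between the separate, relaxed molecules of the two sides at ωB97M-V/def2-TZVP//B3LYP-D3(BJ)/def2-SVP in the gas phase came out 15.1 kcal/mol too high.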